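What happens to a four-atom shuffle of oxygens when the atom hanging off the migrating oxygen is changed from nitrogen to oxygen? Let us put both reactions on the board. The hydroxy member starts as `C[C:8](C)([O:6]O)[C:7](O)=[O:9]` and ends as `C[C:8]1(C)[O:9][C:7]1(O)[O:6]O`; the amino member starts as `C[C:8](C)([O:6]N)[C:7](O)=[O:9]` and ends as `C[C:8]1(C)[O:9][C@:7]1(O)[O:6]N`.

We read the drawings. C8 carries two methyl groups, O6 and the acid carbon C7. In the product O6 sits on C7, and the former carbonyl oxygen O9 bridges C7 and C8 in a three-membered ring. Three bonds are at stake: C7-O6 forms, C8-O9 forms, C8-O6 breaks. The reacting atoms C7, C8, O6 and O9 form a ring of four atoms at the transition state. The varied group sits directly on O6, the atom that gives up one bond and takes on another. It is a hydroxy group in one member and an amino group in the other, and everything else on the skeleton is the same.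

Our questions, then. How high is the climb in each member? How far has each of the three bonds come at the top? What charge does O6 carry there? Where does the step end?

For the energies we fix a convention: energies are given in electronic energy at ωB97M-V/def2-TZVP//B3LYP-D3(BJ)/def2-SVP in the gas phase, unless something else is named, and a barrier is counted from the minimum at the reactant end of the path. The calculation gives the climb for both: from the amino member to the hydroxy member the barrier in electronic energy above the minimum at the reactant end of the path at ωB97M-V/def2-TZVP//B3LYP-D3(BJ)/def2-SVP in the gas phase goes down by 1.9 kcal/mol, from 70.2 kcal/mol to 68.3 kcal/mol.

Now to the transition states, and a word on terms: by bond order is meant the Wiberg bond order in the IAO basis, by charge the IAO charge, at B3LYP-D3(BJ)/def2-SVP. The group stands on O6. We ask about the two bonds of O6 and hold each against the ring closure at O9. For the bond that O6 gives up, the calculation finds that at the transition state of the hydroxy member, C8-O6 is further along than C8-O9, and C8-O6 is further along than C8-O9 at the transition state of the amino member. For the bond that O6 makes, at the transition state of the hydroxy member, C7-O6 is further along than C8-O9, and at the transition state of the amino member, C7-O6 is further along than C8-O9. On the place of the top along the path, the calculation finds that the transition state is late in both members.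

What about the charge on the migrating oxygen itself? The calculation finds that the charge on O6 at the transition state of the hydroxy member, -0.26 e, is more positive than that at the transition state of the amino member, -0.35 e. For the other reacting atoms and for the evenness of the bond changes, the two members are about the same in the mean share of their change in bond order that the three forming and breaking bonds have made, the charge on C7, the charge on O9, the charge on C8 and the synchronicity, all at the transition state.

Where does the step end? By the calculation, the reaction energy in electronic energy between the minima at the two ends of the path at ωB97M-V/def2-TZVP//B3LYP-D3(BJ)/def2-SVP in the gas phase for the amino member, 33.6 kcal/mol, and that for the hydroxy member, 34.5 kcal/mol, are about the same.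

We close with the climb at the level of the geometries. There the calculation gives a barrier for the hydroxy member of 65.0 kcal/mol in electronic energy above the minimum at the reactant end of the path at B3LYP-D3(BJ)/def2-SVP in the gas phase. Beside it stands a barrier for the amino member of 66.5 kcal/mol in electronic energy above the minimum at the reactant end of the path at B3LYP-D3(BJ)/def2-SVP in the gas phase.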